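Notes on this step, reading the labels in `C[c:8]1nc[cH:9][n:4][n:7]1.Fc1ccccc1C[C:3]#[CH:2]>>C[c:8]1nc[cH:9][cH:2][c:3]1Cc1ccccc1F.[N:4]#[N:7]`. The methyl group sits on C8 of the six-membered ring, and C8 is bonded to N7 and to the unlabelled ring nitrogen. C9 carries a hydrogen and is bonded to N4, and N4 and N7 are neighbours. On the alkyne, C2 is the terminal carbon with its hydrogen. C3 carries the methylene group, which links it to the benzene ring with the fluorine on the adjacent ring carbon. So one new bond joins the carbon bearing the methyl group to the carbon bearing the methylene group, and the other joins two carbons that each hold a hydrogen. The new bonds are C8-C3 and C9-C2; C8-N7 and N4-C9 break. N4 and N7 leave as dinitrogen, and the product ring `Cc1ncccc1Cc1ccccc1F` keeps the unlabelled nitrogen.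

As drawn, from left to right, this step is a Diels-Alder reaction of a triazine or pyridazine with an alkyne in which dinitrogen leaves in the same kinetic step. From the saddle point the path followed at this level leads down to the aromatic ring and dinitrogen and passes the bicyclic adduct's geometry without stopping at a minimum.

Open questions for later: how high is the barrier at each level, how large is the reaction energy, and how far apart do the levels put the barrier? The saddle point and the minima on both sides were optimised at B3LYP-D3(BJ)/def2-SVP, and each other level is a single point on those geometries. Unless something else is named, an energy here is an electronic energy at B3LYP-D3(BJ)/def2-SVP in the gas phase and a barrier is counted from the complex of the two partners.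

The calculation at the geometry's own level gives a barrier that comes to 29.9 kcal/mol in electronic energy above the complex of the two partners at B3LYP-D3(BJ)/def2-SVP in the gas phase. For the whole step it has a reaction energy that comes to -91.1 kcal/mol in electronic energy between the minima at the two ends of the path at B3LYP-D3(BJ)/def2-SVP in the gas phase.

Next comes the other basis set, B3LYP-D3(BJ)/def2-TZVP. These single points yield a barrier that comes to 30.6 kcal/mol in electronic energy above the complex of the two partners at B3LYP-D3(BJ)/def2-TZVP//B3LYP-D3(BJ)/def2-SVP in the gas phase. The step as a whole comes out with a reaction energy that comes to -91.3 kcal/mol in electronic energy between the minima at the two ends of the path at B3LYP-D3(BJ)/def2-TZVP//B3LYP-D3(BJ)/def2-SVP in the gas phase. With B3LYP-D3(BJ)/def2-SVP as the reference, B3LYP-D3(BJ)/def2-TZVP//B3LYP-D3(BJ)/def2-SVP moves the barrier, counted from the complex of the two partners, by no more than 0.7 kcal/mol, in electronic energy in the gas phase: the two values count as about the same.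

Then the other functional, M06-2X/def2-TZVP, again as single points on those geometries. Here the saddle point stands at a barrier that comes to 31.2 kcal/mol in electronic energy above the complex of the two partners at M06-2X/def2-TZVP//B3LYP-D3(BJ)/def2-SVP in the gas phase. For the whole step this level has a reaction energy that comes to -92.9 kcal/mol in electronic energy between the minima at the two ends of the path at M06-2X/def2-TZVP//B3LYP-D3(BJ)/def2-SVP in the gas phase. With B3LYP-D3(BJ)/def2-SVP as the reference, M06-2X/def2-TZVP//B3LYP-D3(BJ)/def2-SVP gives a barrier, counted from the complex of the two partners, that is 1.3 kcal/mol higher, in electronic energy in the gas phase.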